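On seeing the structures, the forecaster thought of a shift of a carbon substituent between two positions that share one neighbour. The reactant is `NC(=C=O)C(O)CO`, and with labels it reads `N[C:5](=[C:9]=O)[CH:8](O)[CH2:6]O`. The product is `N/[C:5]([C:9](=O)[CH2:6]O)=[CH:8]/O`. C5 carries the amino group and is bonded to both C8 and C9. C8 carries a hydrogen and a hydroxyl group, and C6 is the carbon of the hydroxymethyl group. Between the two drawings C6-C8 breaks and C6-C9 forms. C9-C5 drops to a single bond, and C5-C8 rises to a double bond. The reacting atoms C5, C8, C6 and C9 form a ring of four atoms at the transition state.

The forecaster reasoned that the hydroxyl group on C8 would feed electron density toward the breaking bond. It reasoned that this should make the loosening of that bond cheaper. The forecaster pictured C6 as carrying some carbanion character, and it thought that the ketene carbon C9 would attract such a carbon. The amino group on C5 was expected to work the other way, since it would make C9 a poorer acceptor in the forecaster's view. The forecaster judged a four-membered ring with a migrating saturated carbon to be a poor arrangement, because such a carbon would have neither a lone pair nor a pi system to bridge with. A high barrier was therefore expected, and the forecaster thought that the hydroxyl group would moderate it somewhat. The forecaster pictured C6 bridging C8 and C9 at long distances, and it expected C6 to stay slightly closer to C8 than to C9. The transition state was expected to be central.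

The geometry of the saddle point comes next. The calculation gives lengths of 2.42 Å for C6-C8 and 2.13 Å for C6-C9 at the transition state. For what follows, by bond order is meant the Wiberg bond order in the IAO basis, by charge the IAO charge, at B3LYP-D3(BJ)/def2-SVP on the data set's geometries. At the ring's two changing bonds the calculation gives a bond order of 0.31 for C6-C8 at the transition state and a bond order of 0.38 for C6-C9. On the share of each change: C6-C8 has made 69% of its change in bond order, and C6-C9 has made 40% of its change in bond order. Over both, on average the two forming and breaking bonds stand at 54% of their change in bond order. The other two sides of the ring show a bond order of 1.41 for C9-C5 and a bond order of 1.15 for C5-C8. The charges give C6 with a charge of -0.18 e, C9 with a charge of 0.29 e and C8 with a charge of 0.17 e.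

The remaining question is how high the saddle point stands. For the energies, the level is B3LYP-D3/TZVP in the gas phase and the energies are given in electronic energy, unless something else is named; a barrier is counted from the reactant as the data set optimised it on its own. The RGD1 data set gives the energies, at B3LYP-D3/TZVP; ours, on the set's geometries, are the bond orders and charges, at B3LYP-D3(BJ)/def2-SVP; the set assigned the saddle point to this reaction with a trained classifier, and it reports no path followed from it at a DFT level. The data set lists this step in the opposite direction: the side told here as the reactant is the one that it lists as the product, and the barrier told here is counted from the data set's own energies of the saddle point and of that side. The calculation gives a 66.0 kcal/mol barrier in electronic energy at B3LYP-D3/TZVP in the gas phase (above the reactant as the data set optimised it on its own). Between the two sides it gives a -14.4 kcal/mol reaction energy in electronic energy at B3LYP-D3/TZVP in the gas phase (between the molecules of the two sides, each as the data set optimised it on its own). For the way back the calculation gives a reverse barrier in electronic energy at B3LYP-D3/TZVP in the gas phase (above the product as the data set optimised it on its own) that comes to 80.4 kcal/mol.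

The verdicts can now be taken item by item. On the breaking bond: the blind forecast of 2.05 Å for C6-C8 at the transition state came out 0.37 Å too short. On the forming bond: the forecast of 2.15 Å for C6-C9 came out 0.02 Å too long, which counts as a hit. On the position of the saddle point: the blind forecast that the transition state would be central holds: the saddle point is central. On the barrier: the blind forecast of 42.0 kcal/mol for the barrier in electronic energy at B3LYP-D3/TZVP in the gas phase (above the reactant as the data set optimised it on its own) came out 24.0 kcal/mol too low.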